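My step: `[N+](c1cnc(C)n1CCOC(=O)/[CH:4]=[CH:5]/c1ccccc1F)([O-])=O.o1[cH:1][cH:3][cH:6][cH:8]1>>[CH:3]1=[CH:6][C@@H:8]2[C@@H:5]([C@@H:4](C(=O)OCCn3c(C)ncc3[N+]([O-])=O)[C@H:1]1O2)c1c(F)cccc1`.

C5-C8 has to form. C4-C1 has to form. C5 and C4 are the alkene carbons of the substrate. C8 and C1 are the furan carbons bonded to the ring oxygen. Neither partner loses an atom, and nothing drawn has to break outright. The drawn orders shift, though. C4-C5 becomes a single bond. C8-C6 becomes a single bond. C3-C1 turns into a single bond. C6-C3 rises to a double bond.

In kind, the step is a Diels-Alder reaction.

Now the neighbours. C4 carries the ester group. Beyond the ester oxygen, two methylene carbons link to a ring bearing a methyl group and a nitro group. C5 carries a phenyl ring with one fluorine on it. Each of C4 and C5 keeps one hydrogen. C8 and C1 also keep one hydrogen each. In the product the ring oxygen bridges C8 and C1. The two alkene carbons clearly carry different groups. I note that and move on. Both geometries and energies were taken from the neural network potential OrbMol v2. The potential was trained to match ωB97M-V with def2-TZVPD. Energies and geometries both include a correction from a small network taught on like steps at the potential's target DFT level.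

I turn to the transition state, and I fix my terms: GFN2-xTB yielded charges and Wiberg bond orders. How long are the new bonds there? The saddle point shows 2.05 Å for C5-C8 and 2.14 Å for C4-C1. I set the product beside it, which has a C5-C8 separation of 1.57 Å at the end of the path and C4-C1 measuring 1.57 Å at the product end. What do the bond orders say? At the transition state I read a C5-C8 bond order of 0.40 at the transition state and a C4-C1 bond order of 0.34. The alkene bond shows a C4-C5 bond order of 1.37. In the furan ring I find a C8-C6 bond order of 1.27, a C6-C3 bond order of 1.57 and a C3-C1 bond order of 1.30.

Which partner gives electrons? The furan has given up electron density at the transition state. On the other side, the substrate has taken up electron density at the saddle point.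

Next I want energies, and I fix those terms too: gas-phase electronic energy is meant, counted from the partners' complex. How high does the barrier lie? The computation finds a 24.5 kcal/mol barrier. Where does the step finish? The product side comes out with a -3.8 kcal/mol reaction energy, between the minima at either end. One conformer and arrangement of the partners was followed, and a lower one may exist. The carbonyl group on the alkene lies away from the diene (exo), and the other approach is not told here.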